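The reactant `CC(C)C[C:3]1=[CH:5][CH2:2][S:8](=O)(=O)[CH2:4]1` is a five-membered ring with one sulfur atom in it. S8 carries two oxygens and is bonded to the methylene carbons C2 and C4. C3 and C5 share the ring double bond. C3 bears the isobutyl group and C5 bears a hydrogen, and these are the groups that tell the two sides of the ring apart: C4 is bonded to the carbon with the isobutyl group, C2 to the carbon with the hydrogen.

What must change? C2-S8 and C4-S8 break, and the sulfur leaves with both its oxygens as `O=S=O`. C2-C5 rises to a double bond, C3-C4 rises to a double bond, and C5-C3 drops to a single bond. What remains is the diene `C=CC(=C)CC(C)C`.

How many stages should this take? From these structures one would expect a single passage, with both bonds to sulfur lengthening in the same transition state. The path should run over one saddle in one continuous stage, with no intermediate plateau.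

How high should that saddle be? The forecaster reasoned that the height would come from breaking two sigma bonds to sulfur. It thought the new conjugation and the departing sulfur dioxide would repay that cost only in part.

Where should the saddle lie? The forecaster reasoned that the reaction would be uphill in electronic energy, which would push the saddle toward product. It judged that the stretch of both bonds at the saddle would still keep the transition state central.

Which bond should go ahead? The forecaster reasoned that a stretching C2-S8 would build an allylic unit over C2, C5 and C3, with the alkyl group on its terminus, where it would help most. It reasoned that a stretching C4-S8 would put the group on the midpoint of an allyl unit, where it would help little. The forecaster concluded that C2-S8 would change before C4-S8 by a small margin.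

Where do the atoms stand at the start of the path? Energies are given in electronic energy at B3LYP-D3(BJ)/def2-SVP in the gas phase, unless something else is named, and a barrier is counted from the minimum at the reactant end of the path. The bond orders are of Wiberg's kind, in the IAO basis and the charges are IAO charges. For the two bonds to S8, at 1% of the stretch of the path in which the bonds change the electronic energy at B3LYP-D3(BJ)/def2-SVP in the gas phase is 5.0 kcal/mol above the minimum at the reactant end of the path, with C2-S8 at 1.91 Å (bond order 0.69), C4-S8 at 1.86 Å (0.72).

How high is the pass? The calculation finds a 20.1 kcal/mol barrier in electronic energy above the minimum at the reactant end of the path at B3LYP-D3(BJ)/def2-SVP in the gas phase. Beside it stands a 34.7 kcal/mol barrier in electronic energy above the minimum at the reactant end of the path at ωB97M-V/def2-TZVP//B3LYP-D3(BJ)/def2-SVP in the gas phase. On the height of the pass, the blind forecast of 35.0 kcal/mol for the barrier in electronic energy above the minimum at the reactant end of the path at B3LYP-D3(BJ)/def2-SVP in the gas phase lies 14.9 kcal/mol over the calculated value.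

Where does the saddle lie? The transition state comes at 49% of the stretch of the path in which the bonds change. The blind forecast that the transition state would be central holds: judged by how far the bond changes have come, the transition state is central.

How do the two bonds to sulfur pass their midpoints? C2-S8 is half changed at 40% of the stretch of the path in which the bonds change, and C4-S8 is half changed at 51% of that stretch. For the sequence of the two cleavages, the blind forecast that C2-S8 would change before C4-S8 along the path has the numbers leaning for it: they put C2-S8 ahead, though not by enough on every measure for a firm call.

Beyond the saddle, the bonds to S8 are again the thing to look at. There, at 73% of the stretch of the path in which the bonds change the electronic energy at B3LYP-D3(BJ)/def2-SVP in the gas phase is 15.5 kcal/mol above the minimum at the reactant end of the path, with C2-S8 at 2.68 Å (bond order 0.11), C4-S8 at 2.47 Å (0.19).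

What remains is the shape of the path as a whole. The blind forecast that the path would run in one stage holds: along the path the bonds change in one stage.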